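The bonds to be made and broken are read from the equation `CC[CH:4]=[C:8]=O.O=[C:7]=[CH:9]Br>>CC[C@H:4]1[C:8](=O)[C@H:9](Br)[C:7]1=O`. Two new bonds are needed: C4-C7 forms and C8-C9 forms. No bond breaks outright. Instead, C4-C8 drops to a single bond and C9-C7 drops to a single bond, so each reactant gives up one of its two cumulated double bonds and keeps the other.

The two reactants are ketenes. In `CC[CH:4]=[C:8]=O`, C4 carries an ethyl group and a hydrogen, and C8 has two neighbours, C4 and its oxygen. In `O=[C:7]=[CH:9]Br`, C9 carries a bromine and a hydrogen, and C7 has two neighbours, C9 and its oxygen. The pairing is crossed: the ethyl-bearing carbon C4 joins the carbonyl carbon C7 of the other molecule, and the bromine-bearing carbon C9 joins the carbonyl carbon C8.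

Walking round `CC[C@H:4]1[C:8](=O)[C@H:9](Br)[C:7]1=O`, one meets C4, C8, C9 and C7 and then returns to C4, which makes a four-membered ring of carbon atoms. C7 and C8 each keep their oxygen as a carbonyl group, and they are not bonded to each other: C4 lies between them on one side and C9 on the other. C4 and C9 each end up with four single bonds, and both are drawn as stereocentres. The ethyl chain itself takes no part, as none of its bonds stands among those that change. Every atom of the two reactants reappears in the product, and all three structures are drawn neutral.

Energies are electronic, at B3LYP-D3(BJ)/def2-SVP; the barrier is counted from the complex of the two partners; each number in a solvent rests on single points at the gas-phase geometries and is set against the gas phase; 0.5 kcal/mol or less counts as about the same. For the joining of these two molecules the calculation finds a barrier of 13.6 kcal/mol in the gas phase. Acetonitrile lowers the barrier by 9.9 kcal/mol in the conductor-like model and lowers it by 10.5 kcal/mol in SMD. The bromine stays on C9 and the ethyl group stays on C4 from reactants to product. Toluene lowers the barrier by 5.2 kcal/mol in the conductor-like model and lowers it by 4.8 kcal/mol in SMD. The two carbon-oxygen double bonds are drawn unchanged on both sides of the equation. In the conductor-like model the barrier comes out 4.7 kcal/mol lower in acetonitrile than in toluene. Charges are IAO charges. The labelled atoms are C4, C8, C7 and C9 as drawn: at them C4-C7 forms, C8-C9 forms, C4-C8 drops to a single bond and C9-C7 drops to a single bond. Signs aside, the labelled atoms bear 0.16 e less charge at the transition state than at the reactant end of the path. Take 100 steps computed alike whose labelled atoms bear over 0.10 e less charge, signs aside, at the transition state: acetonitrile in the conductor-like model lowers the barrier in 31 of them, leaves it about the same in 36 and raises it in 33; this step is among the 31 with the lower barrier; in SMD acetonitrile lowers this step's barrier.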